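`Cl/[CH:4]=[CH:5]/[CH:8]=[CH2:6].CN(C)C(=O)[CH:2]=[CH2:9]`

Two carbon-carbon bonds have to be made: C6-C2 forms and C4-C9 forms. No bond is broken outright. Within the chlorodiene `Cl/[CH:4]=[CH:5]/[CH:8]=[CH2:6]`, C6-C8 drops to a single bond and C5-C4 drops to a single bond, while C8-C5 rises to a double bond. Within the acrylamide `CN(C)C(=O)[CH:2]=[CH2:9]`, C2-C9 drops to a single bond. The product `CN(C)C(=O)[C@H:2]1[CH2:6][CH:8]=[CH:5][C@@H:4](Cl)[CH2:9]1` is a cyclohexene in which C4 carries the chlorine and C2 carries the dimethylamide group, with the methylene C9 between them. At the saddle point the reacting atoms C2, C6, C8, C5, C4 and C9 form a ring of six atoms, the diene is s-cis, and the approach is endo.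

The saddle point and the minima on both sides were optimised at B3LYP-D3(BJ)/def2-SVP in the gas phase, and every other level enters as a single point on those geometries. How high is the barrier at the level of the geometries? What do the other two functionals give for the same structures, and by how much does each of them move the number?

A convention comes before any energy: unless something else is named, an energy here is an electronic energy at B3LYP-D3(BJ)/def2-SVP in the gas phase, and a barrier is counted from the separated molecules. For the climb from the two reactants to the saddle point, the calculation gives a barrier of 10.5 kcal/mol in electronic energy above the separated molecules at B3LYP-D3(BJ)/def2-SVP in the gas phase. The first of the other functionals yields a barrier of 13.2 kcal/mol in electronic energy above the separated molecules at M06-2X/def2-SVP//B3LYP-D3(BJ)/def2-SVP in the gas phase. The second yields a barrier of 8.8 kcal/mol in electronic energy above the separated molecules at PBE0-D3(BJ)/def2-SVP//B3LYP-D3(BJ)/def2-SVP in the gas phase.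

The reaction energies are taken in the same sequence of levels. The calculation gives a reaction energy of -47.7 kcal/mol in electronic energy between the separate, relaxed molecules of the two sides at B3LYP-D3(BJ)/def2-SVP in the gas phase. Next comes a reaction energy of -52.7 kcal/mol in electronic energy between the separate, relaxed molecules of the two sides at M06-2X/def2-SVP//B3LYP-D3(BJ)/def2-SVP in the gas phase. The third value is a reaction energy of -56.8 kcal/mol in electronic energy between the separate, relaxed molecules of the two sides at PBE0-D3(BJ)/def2-SVP//B3LYP-D3(BJ)/def2-SVP in the gas phase.

There remain the shifts of the barrier against the level of the geometries. According to the calculation, going from B3LYP-D3(BJ)/def2-SVP to M06-2X/def2-SVP//B3LYP-D3(BJ)/def2-SVP, in electronic energy in the gas phase, raises the barrier, counted from the separated molecules, by 2.7 kcal/mol. For the other functional, going from B3LYP-D3(BJ)/def2-SVP to PBE0-D3(BJ)/def2-SVP//B3LYP-D3(BJ)/def2-SVP, in electronic energy in the gas phase, lowers the barrier, counted from the separated molecules, by 1.7 kcal/mol.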